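Question: for the step `C[NH:9][C:3](=O)[N:1]=[C:5](N)N>>C[NH:9][C:5](N)(N)[N:1]=[C:3]=O`, what barrier and what transition-state geometry would one forecast from the structures alone, and how does each guess compare with the calculation?

Start with what can be read off the drawing. The reactant `C[NH:9][C:3](=O)[N:1]=[C:5](N)N` carries a methylamino nitrogen, N9, on the carbonyl carbon C3. That carbon is joined through the bridging nitrogen N1 to C5, a carbon that bears two amino groups. In the product `C[NH:9][C:5](N)(N)[N:1]=[C:3]=O` the methylamino group sits on C5. Two bonds do the main work: N9-C5 forms and N9-C3 breaks. Alongside them, C5-N1 drops to a single bond, and C3-N1 rises to a double bond, which leaves an isocyanate group on N1. The four reacting atoms N9, C3, N1 and C5 close a ring of four atoms at the transition state, with N9 passing from one carbon to the other.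

From this picture the forecaster reasoned toward a demanding step. A shift through a four-membered ring was expected to be costly and to receive no orbital help. The forecaster reasoned that the bond to be given up is of the amide type and should be hard to part with. The product, a tetrahedral carbon with three nitrogen substituents next to an isocyanate, was expected to lie well above the conjugated starting material. On these grounds the forecaster expected a high barrier. The same grounds led it to expect a late transition state, in which N9 should already be close to C5 while its distance to C3 should be stretched a good way beyond a normal bond.

Now the calculation, at B3LYP-D3(BJ)/def2-SVP in the gas phase. For the geometry, the saddle point at this level shows N9-C5 at 1.76 Å and N9-C3 at 1.59 Å at the transition state. For reference, the path starts with N9-C3 at 1.39 Å at the reactant end of the path, and it finishes with N9-C5 at 1.46 Å at the product end of the path. The bond orders speak to how the two changes share the work: N9-C5 has come 60% of the way from its reactant to its product Wiberg bond order at the transition state, while N9-C3 has come 36% of the way from its reactant to its product Wiberg bond order. The average of the two is given as a mean progress of 48% over the two forming and breaking bonds (by Wiberg bond order). The charge on the migrating nitrogen can also be followed: this level gives an IAO charge of -0.37 e on N9 at the reactant end of the path and an IAO charge of -0.28 e on N9 at the transition state. For the energy, this level of theory gives a barrier of 39.2 kcal/mol in electronic energy above the minimum at the reactant end of the path, and the step ends at a reaction energy of 18.3 kcal/mol in electronic energy.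

The verdicts follow, guess by guess. On the energy: the forecast of 42.0 kcal/mol for the barrier in electronic energy came out 2.8 kcal/mol too high. On the new bond: the blind forecast of 1.80 Å for N9-C5 at the transition state came out 0.04 Å too long, which counts as a hit. On the old bond: the forecast of 1.95 Å for N9-C3 came out 0.36 Å too long. On the place of the saddle point along the path: the blind forecast that the transition state would be late does not hold: this is a central transition state.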